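In the reaction `C[C@H:6]1[CH2:4][C:5](c2ccc(C(F)(F)F)cc2)=[N:1]1>>C/[CH:6]=[N:1]\[C:5](c1ccc(C(F)(F)F)cc1)=[CH2:4]`, a methyl group and a hydrogen sit on C6, a phenyl ring bearing a trifluoromethyl group sits on C5, and C4 is a methylene carbon between C5 and C6. The phenyl ring carries its trifluoromethyl group in the para position. The drawn reactant has a four-membered ring with one nitrogen in it. As drawn, from left to right, this step is a four-electron ring opening of a 1-azetine. Reading the two structures against each other, C4-C6 breaks, C4-C5 rises to a double bond, N1-C6 rises to a double bond, and C5-N1 drops to a single bond, all in the same step. The product `[CH2:4]=[C:5](/[N:1]=[CH:6]\C)c1ccc(C(F)(F)F)cc1` is an open chain in which C6 keeps its methyl group and C5 keeps the phenyl ring. Several questions stand open. How long is C4-C6 at the saddle point, and how far has its bond order moved? Where do the other three bonds stand? What happens to the charge on the two carbons of the breaking bond? How high is the barrier, and where does the step end?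

The bond orders are of Wiberg's kind, in the IAO basis and the charges are IAO charges, at B3LYP-D3(BJ)/def2-SVP. The optimised reactant has a C4-C6 distance of 1.56 Å at the reactant end of the path, and the saddle point has a C4-C6 distance of 2.16 Å at the transition state. The same structure shows a bond order of 0.54 for C4-C6, and C4-C6 has covered 47% of the way to its product bond order. For the other three bonds, the saddle point shows a bond order of 1.32 for C4-C5, a bond order of 1.36 for N1-C6 and a bond order of 1.48 for C5-N1. The saddle point is central, and the path runs in one stage. The calculation places a charge of -0.30 e on C4 at the reactant end of the path and a charge of -0.37 e on C4 at the transition state. The other carbon of the breaking bond has a charge of 0.03 e on C6 at the reactant end of the path and a charge of 0.08 e on C6 at the transition state.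

The energies come next. The level is ωB97M-V/def2-TZVP//B3LYP-D3(BJ)/def2-SVP in the gas phase and the energies are given in free energy (harmonic, 1 atm), unless something else is named; a barrier is counted from the minimum at the reactant end of the path. The climb comes out as a 40.1 kcal/mol barrier in free energy (harmonic, 1 atm) above the minimum at the reactant end of the path at ωB97M-V/def2-TZVP//B3LYP-D3(BJ)/def2-SVP in the gas phase. A further question concerns the surrounding medium. Going from the gas phase to the SMD (solvation model based on density) continuum model of acetonitrile at B3LYP-D3(BJ)/def2-SVP, in electronic energy, raises the barrier, counted from the reactant at its lowest located minimum, by 1.1 kcal/mol. The path closes with a reaction energy in free energy (harmonic, 1 atm) between the minima at the two ends of the path at ωB97M-V/def2-TZVP//B3LYP-D3(BJ)/def2-SVP in the gas phase that comes to -0.4 kcal/mol.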